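Where on its path does the saddle point of the step `CC[C:4]#[N+:2][N-:7]C.C=[C:8]=[CH2:3]>>C=[C:8]1[N:7](C)[N:2]=[C:4](CC)[CH2:3]1` lie, and where does that place the step among the others of its class?

Two bonds have to be made: C4-C3 forms and N7-C8 forms. Nothing breaks as drawn. C4-N2 drops from a triple to a double bond, and C3-C8 drops to a single bond. N2-N7 is drawn as a single bond on both sides of the arrow.

As drawn, from left to right, this step is a 1,3-dipolar cycloaddition of a nitrile imine to an alkene.

The nitrile imine `CC[C:4]#[N+:2][N-:7]C` offers a chain of three reacting atoms: C4, N2 and N7. C4 is the carbon end of the chain. It carries an ethyl group and is joined by the triple bond to N2. N2 stands in the middle, carries the positive formal charge and has no substituent. N7 is the nitrogen end, with the negative formal charge and a methyl group.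

The other partner, `C=[C:8]=[CH2:3]`, is allene: three carbons in a row, joined by two double bonds. One of these double bonds reacts, C3-C8. C3 is a terminal methylene carbon with two hydrogens. C8 is the central carbon and has no hydrogen. Its other double bond runs to the second methylene end, which carries no label and has no bond on the list of changes.

The new bonds therefore join the ethyl-bearing carbon C4 to the methylene carbon C3, and the methyl-bearing nitrogen N7 to the central carbon C8. At the saddle point the reacting atoms form a ring of five atoms.

The product `C=[C:8]1[CH2:3][C:4](CC)=[N:2][N:7]1C` is a five-membered ring, with C8, N7, N2, C4 and C3 in that order around it. Three of its ring atoms come from the nitrile imine and two from allene. In this ring C4 keeps the ethyl group and is double-bonded to N2. N7 keeps the methyl group and is single-bonded to N2 and to C8. C3 is a ring methylene carbon between C4 and C8. C8 bears a double bond to the unlabelled methylene group, which stands outside the ring. The product carries no formal charges.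

Counted from the complex of the two partners, the energies are electronic, at B3LYP-D3(BJ)/def2-SVP in the gas phase; how far a bond has come is measured by the share made of its change in Wiberg bond order from end to end of the path.

9.7 kcal/mol up to the saddle point, -79.4 kcal/mol from end to end of the path.

At the saddle point C4-C3 measures 2.38 Å (bond order 0.23) and N7-C8 measures 2.39 Å (bond order 0.21).

On the mean the two forming bonds have come 21% of their way at the saddle point; the 273 steps of its class computed alike show a median of 23%, eight of ten between 19% and 26%: this step lies inside that span.

These steps split at their median reaction energy, -56.0 kcal/mol: the more downhill half has its saddle points at a median of 22%, the other half at 25%: in this class the bonds have come less far at the saddle points of the more downhill steps; this step is of the more downhill half.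

Three classes computed alike, in the order of their median reaction energies, each with that median and with the median of how far the bonds have come at its saddle points: this step's class, 273 steps: -56.0 kcal/mol, 23%; a transfer of two hydrogens from an amine borane to an imine, 36 steps: -19.1 kcal/mol, 38%; a retro-Diels-Alder loss of an alkyne from a 7-oxanorbornadiene to a furan, 90 steps: +11.2 kcal/mol, 60%.

A next step of this step's class has 4 points to allow for around the class's median: eight of ten or more of its steps keep within that; less far the more downhill that next step is.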